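How much does the barrier of this step depend on the calculation behind it, and what can I allow for on a next step?

Start from the drawing: `COC(=O)O[C@@H]1C[C@H:9]2[CH:2]=[CH:7][C@:1]1(C(=O)OC)[C:4](=O)[O:5]2>>COC(=O)O[C@@H]1C[CH:9]=[CH:2][CH:7]=[C:1]1C(=O)OC.O=[C:4]=[O:5]`. As drawn, from left to right, this step is a retro-Diels-Alder loss of carbon dioxide from the bicyclic adduct of a 2-pyrone and an alkene.

Look at the groups on the reacting atoms. C1 carries no hydrogen: it bears the methyl ester group and the carbonyl carbon C4, and in the ring it is joined to the alkene carbon C7 and to the carbon with the methyl carbonate group. C9 bears one hydrogen and the oxygen O5, and in the ring it is joined to the alkene carbon C2 and to a methylene carbon. The reactant is built on a six-membered carbon ring. The double bond of that ring lies between C2 and C7. C4, with its carbonyl oxygen, and O5 make a lactone bridge across the ring from C1 to C9.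

Two bonds break in this step, C1-C4 and C9-O5. O5-C4 rises to a double bond, and C4 leaves with its two oxygens as carbon dioxide. The other product is a six-membered carbon ring with two double bonds: C1-C7 rises to a double bond, C2-C9 rises to a double bond, and C7-C2 drops to a single bond. C1 now bears the methyl ester group at one end of this diene, and C9, at the other end, bears one hydrogen and no oxygen.

Both barriers are electronic energies in the gas phase, counted from the reactant at its lowest located minimum, on geometries from B3LYP-D3(BJ)/def2-SVP. -0.6 kcal/mol: by so much this step's barrier moves from M06-2X/def2-TZVP, 35.9 kcal/mol, to ωB97M-V/def2-TZVP, 35.3 kcal/mol. In its class, 244 steps computed alike, the same change comes to -0.5 kcal/mol in the median and to between -0.7 kcal/mol and -0.2 kcal/mol in eight of ten: this step lies inside that span. What carries over to a next step computed alike is the barrier at M06-2X/def2-TZVP plus the class's median, with an allowance of 0.3 kcal/mol, as an estimate of the barrier at ωB97M-V/def2-TZVP: the sum lay that near in eight of ten or more of the steps counted. With nothing added this step's barriers at M06-2X/def2-TZVP and at ωB97M-V/def2-TZVP lie 0.6 kcal/mol apart; once the median is added the distance is 0.1 kcal/mol (the sum: 35.4 kcal/mol): within the allowance. This step belongs to the 244 steps counted.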